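`C=CC[N+:8](=[CH2:4])[O-:5].CCOC(=O)[C:2]#[CH:7]`

An allyl group sits on N8 of the nitrone `C=CC[N+:8](=[CH2:4])[O-:5]`, and N8 is also bonded to the methylene carbon C4 and to O5; an ethyl ester group sits on C2 of the alkyne `CCOC(=O)[C:2]#[CH:7]`, and the other alkyne carbon, C7, bears one hydrogen. The product side holds one molecule, `C=CC[N:8]1[CH2:4][C:2](C(=O)OCC)=[CH:7][O:5]1`. As drawn, from left to right, this step is a 1,3-dipolar cycloaddition of a nitrone to an alkyne.

In the nitrone, N8 carries a formal positive charge and O5 a formal negative charge, and N8 is double-bonded to C4. The new bonds are C4-C2 and O5-C7: the methylene carbon of the nitrone joins the alkyne carbon that bears the ester group, and the oxygen joins the alkyne carbon that bears the hydrogen. Two bonds form, and no drawn bond breaks. C4-N8 drops to a single bond, and C2-C7, a triple bond in the alkyne, is a double bond in the product. N8 and O5 carry no formal charge in the product. Its ring has five atoms, in the sequence N8, C4, C2, C7, O5.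

The geometries come from B3LYP-D3(BJ)/def2-SVP and stay the same at both levels; the comparison is of electronic energies in the gas phase; each reaction energy is taken between the separate, relaxed molecules of the two sides. At B3LYP/def2-SVP this step's reaction energy is -54.2 kcal/mol; at B3LYP-D3(BJ)/def2-SVP it is -60.9 kcal/mol, a shift of -6.7 kcal/mol. In this class, with 416 steps counted, shifts run from -8.7 kcal/mol to -5.4 kcal/mol in eight cases of ten, with a median of -6.9 kcal/mol; among those counted, this step lies inside that span. On a further step of the class, the reaction energy at B3LYP-D3(BJ)/def2-SVP is estimated as the one at B3LYP/def2-SVP less 6.9 kcal/mol, usually to within 1.8 kcal/mol (how far the span above reaches from its median); what the margin covers is the shift's spread among the counted steps, not the error of either level. Worked on this step, -54.2 kcal/mol less 6.9 kcal/mol makes -61.1 kcal/mol; the calculation at B3LYP-D3(BJ)/def2-SVP has -60.9 kcal/mol, a gap of 0.2 kcal/mol, inside the margin.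

How often such an estimate holds was counted on some computed cases of the class; for further cases it may hold less often.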